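What does this step do to its two molecules, bond by bond?

Let us read it from the drawing: `CCC[C:4]1=[CH:11][CH:1]=[C:6](C)[CH2:9][CH2:10]1.Cl[C:7]#[CH:3]>>CCC[c:4]1[cH:11][cH:1][c:6](C)[cH:9][cH:10]1.Cl[CH:7]=[CH2:3]`.

As drawn, from left to right, this step is a transfer of two hydrogens from a cyclohexadiene to an alkyne, drawn as one step.

The cyclohexadiene has a six-membered carbon ring bearing a propyl group and a methyl group. The propyl group stands on C4, the neighbour of C10, and the methyl group stands on C6, the neighbour of C9. C9 and C10 are joined to each other, and each carries two hydrogens; H9 on C9 and H10 on C10 are the two that leave. The alkyne is chloroethyne, with chlorine on C7 and one hydrogen on C3. On the right stand a benzene bearing a propyl group and a methyl group, and chloroethene. H9 passes from C9 to C3: the H9-C9 bond breaks and the new H9-C3 bond forms. H10 passes from C10 to C7: the C10-H10 bond breaks and the new H10-C7 bond forms. C3 ends with two hydrogens, and C7 with one hydrogen beside its chlorine. C3-C7 is a triple bond on the left and a double bond on the right. In the ring on the left, C4-C11 and C1-C6 are drawn double, while C11-C1, C9-C6, C10-C4 and C9-C10 are drawn single; on the right, all six are bonds of a benzene ring.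

The two levels differ in how the energy is computed, not in the structures: the geometries are those of B3LYP-D3(BJ)/def2-SVP; by reaction energy is meant the difference between the separate, relaxed molecules of the two sides; all energies are electronic energies in the gas phase.

For this step the calculation gives a reaction energy of -58.3 kcal/mol at B3LYP-D3(BJ)/def2-SVP and of -54.6 kcal/mol at ωB97M-V/def2-TZVP: the reaction energy shifts by +3.7 kcal/mol.

Within the class, over 46 counted steps, the median shift is +4.2 kcal/mol and eight of ten fall between +3.3 kcal/mol and +5.3 kcal/mol; this step is among those counted and lies inside that span.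

With a further step of this class in hand, the class's rule gives that step's reaction energy at ωB97M-V/def2-TZVP as the one at B3LYP-D3(BJ)/def2-SVP plus 4.2 kcal/mol; 1.1 kcal/mol is the margin (how far that span reaches from its median); the margin is on the shift between the two levels alone, not on how accurate either level is.

Worked on this step, -58.3 kcal/mol plus 4.2 kcal/mol makes -54.1 kcal/mol; at ωB97M-V/def2-TZVP the calculation gives -54.6 kcal/mol; the two values lie 0.5 kcal/mol apart, inside the margin; taken over unchanged, the value at B3LYP-D3(BJ)/def2-SVP would lie 3.7 kcal/mol from the one at ωB97M-V/def2-TZVP.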